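`CC/[CH:5]=[CH:7]/[CH:4]=[CH2:9].O=C[CH:8]=[CH2:2]>>CC[C@@H:5]1[CH:7]=[CH:4][CH2:9][C@@H:8](C=O)[CH2:2]1`

`c1coc(/[CH:5]=[CH:7]/[CH:4]=[CH2:9])c1.O=C[CH:8]=[CH2:2]>>O=C[C@@H:8]1[CH2:9][CH:4]=[CH:7][C@@H:5](c2ccco2)[CH2:2]1`

Taken from left to right as drawn, the one reaction is a Diels-Alder reaction and so is the other.

Both the ethyl member and the 2-furyl member start from the same aldehyde on the left-hand side, with its formyl group on C8 and a double bond between C8 and C2. Beside it, each member has an open chain of four carbons, C5, C7, C4 and C9, with double bonds C7-C5 and C9-C4 joined through C4-C7, and with C9 as a methylene end. On the right-hand side each member has one molecule, with a carbon ring of six atoms: C5, C7, C4, C9, C8 and C2. The new bonds there are C9-C8 and C5-C2. C7-C5, C9-C4 and C8-C2 each drop to a single bond, and C4-C7 rises to a double bond.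

The one thing changed is the group on C5. In the ethyl member it is an ethyl group, a two-carbon chain. In the 2-furyl member it is a 2-furyl group, a five-membered ring of four carbons and one oxygen, tied to C5 through the ring carbon next to the oxygen. On the left-hand side that group stands directly on C5, an end of the chain and an atom whose bonds change. On the right-hand side it stands on the same atom, now a ring carbon bonded to C2 and C7.

Two reaction energies within 1.0 kcal/mol of each other are too close to call; otherwise the more negative one is named as the lower; structures are not part of the comparison: reactants and products are those optimised at B3LYP-D3(BJ)/def2-SVP for both levels; right-hand side less left-hand side, taken between the separate, relaxed molecules of the two sides: that is either member's reaction energy; the four reaction energies are electronic energies, computed for the gas phase.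

Taken at M06-2X/def2-TZVP, the reaction energy is -41.8 kcal/mol in the ethyl member's case and -39.0 kcal/mol in the 2-furyl member's; the difference comes to 2.8 kcal/mol, and the lower value belongs to the ethyl member.

The reaction energies at ωB97M-V/def2-TZVP are -43.9 kcal/mol (the ethyl member) and -42.0 kcal/mol (the 2-furyl member); the difference comes to 1.9 kcal/mol, and the lower value belongs to the ethyl member.

The 2-furyl member's reaction energy less the ethyl member's equals the energy of an exchange on paper, in which the 2-furyl member's reaction runs forwards and the ethyl member's backwards.

On going from M06-2X/def2-TZVP to ωB97M-V/def2-TZVP the reaction energy of the ethyl member shifts by -2.1 kcal/mol, the one of the 2-furyl member by -3.0 kcal/mol; the difference reads +2.8 kcal/mol at M06-2X/def2-TZVP and +1.9 kcal/mol at ωB97M-V/def2-TZVP and so changes by 0.9 kcal/mol.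

The count for this class covers 3,579 pairs built from 3,823 reactions: 0.2 kcal/mol is the median size of a difference's change, 2.6 kcal/mol that of a reaction energy's shift; in eight pairs out of ten the change is 0.4 kcal/mol or less; ranking is possible at M06-2X/def2-TZVP for 2,149 pairs: at ωB97M-V/def2-TZVP the ranking comes out the same in 2,058, opposite in none, too close to call in 91; this pair is part of that count.

On a further pair from this class, estimate the difference at ωB97M-V/def2-TZVP by the one at M06-2X/def2-TZVP; eight times out of ten the two lie within 0.4 kcal/mol; in 2,058 of the 2,149 ranked pairs the lower member stays the same; single reaction energies are shifted at least twice as much, 2.6 kcal/mol against 0.2 kcal/mol in the median; the 0.4 kcal/mol reflects how the differences scatter, not how accurate either level is.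

For this pair the rule is off by 0.9 kcal/mol, a miss outside the 0.4 kcal/mol that covers eight pairs in ten; and the ethyl member keeps the lower reaction energy from M06-2X/def2-TZVP to ωB97M-V/def2-TZVP.

How often such an estimate holds was counted on some computed cases of the class; for further cases it may hold less often.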